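In `C[C:5](=O)[C@H:4](C)/[C:7](C)=[CH:1]\C>>C[C:5](=O)[C@@H:1](C)/[C:7](C)=[CH:4]\C`, the reacting atom C4 bears an acetyl group, a methyl group and one hydrogen, and it is bonded to the alkene carbon C7. This step is classed by the bonds that change in it: a carbon-carbon bond forms, a carbon-carbon bond breaks, a carbon-carbon single bond becomes a double bond and a carbon-carbon double bond becomes a single bond; the other members are steps that start from one molecule, taken from two public data sets and computed anew, that share this pattern. In the steps of one class the same bonds change and the same ones share an atom; the members have at most 10 non-hydrogen atoms. The reactant is an open-chain ketone, and C4 is its stereocentre. The carbonyl carbon C5 carries the oxygen and a methyl group, and it is joined to C4 by a single bond. C7 bears a methyl group and is double-bonded to C1, and C1 bears one hydrogen and a methyl group. The acetyl carbon C5 exchanges its partner: C4-C5 breaks and C1-C5 forms. In the same step, C4-C7 rises to a double bond and C7-C1 drops to a single bond. At the saddle point, the reacting atoms C1, C4, C5 and C7 form a ring of four atoms. The product is an isomeric ketone with the new bonds C1-C5 and C4-C7: C1 now bears the acetyl group, a methyl group and one hydrogen and is the stereocentre, while C4, with its methyl group and hydrogen, is an alkene carbon. In this class one molecule passes through the saddle point; its barriers here are measured from the minimum at the reactant end of the path, at B3LYP-D3(BJ)/def2-SVP, gas phase, on that level's own geometries and harmonic frequencies. At absolute zero the vibrations still hold energy, the zero-point energy; its change up to the saddle point corrects the electronic barrier. This step has an electronic barrier of 61.3 kcal/mol; with zero-point energy it stands at 59.8 kcal/mol: a correction of -1.5 kcal/mol. -2.6 kcal/mol is the median correction over 812 of the class's steps, and -3.5 kcal/mol to -1.4 kcal/mol holds four in five of them; the step told here lies inside that range. To estimate a further step of this class, take 2.6 kcal/mol off its electronic barrier and expect to be within 1.2 kcal/mol, as for at least four in five counted steps. What the median correction gives here, 58.7 kcal/mol, misses the computed 59.8 kcal/mol by 1.1 kcal/mol: inside the margin.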